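Start with what the drawing shows: `CC(C)/[CH:1]=[S+:9]/[O-:4].NC(=O)[CH:5]=[CH2:6]>>CC(C)[C@H:1]1[S:9][O:4][C@H:5](C(N)=O)[CH2:6]1`. An isopropyl group sits on C1, the carbon of the carbon-sulfur double bond, and S9, with its formal positive charge, carries O4, with its formal negative charge. On the other molecule a carboxamide group sits on C5, while C6 is a methylene end.

As drawn, from left to right, this step is a 1,3-dipolar cycloaddition of a sulfine (a thiocarbonyl oxide) to an alkene.

What has to change? C1-C6 forms and O4-C5 forms: the isopropyl-bearing carbon meets the methylene end, and the oxygen meets the carbon with the carboxamide group. C1-S9 drops to a single bond, and C6-C5 drops to a single bond. The product as drawn holds a ring of five atoms: C1, S9, O4, C5 and C6.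

What is known of the structures? The saddle point and the minima on both sides were optimised at B3LYP-D3(BJ)/def2-SVP. At the saddle point the reacting atoms form a ring of five atoms, and its shape is exo, with the carbonyl of the carboxamide group s-cis to the reacting C6-C5 double bond. Every other level here is a single point on those structures.

Two questions stay open. How high is the barrier at the level of the geometry, and how far does the number differ at another level?

What follows is electronic energy at B3LYP-D3(BJ)/def2-SVP in the gas phase wherever nothing else is named, with each barrier counted from the separated molecules.

For this step the calculation finds a barrier in electronic energy above the separated molecules at B3LYP-D3(BJ)/def2-SVP in the gas phase that comes to 2.9 kcal/mol. The two sides are separated by a reaction energy in electronic energy between the separate, relaxed molecules of the two sides at B3LYP-D3(BJ)/def2-SVP in the gas phase that comes to -48.5 kcal/mol.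

Can one level be trusted alone? Take M06-2X/def2-TZVP next. The same structures yield a barrier in electronic energy above the separated molecules at M06-2X/def2-TZVP//B3LYP-D3(BJ)/def2-SVP in the gas phase that comes to 14.4 kcal/mol. Set against B3LYP-D3(BJ)/def2-SVP, M06-2X/def2-TZVP//B3LYP-D3(BJ)/def2-SVP raises the barrier, counted from the separated molecules, by 11.5 kcal/mol, both in electronic energy in the gas phase. For the whole step, this single point brings a reaction energy in electronic energy between the separate, relaxed molecules of the two sides at M06-2X/def2-TZVP//B3LYP-D3(BJ)/def2-SVP in the gas phase that comes to -40.0 kcal/mol.

What does a third level say of this one saddle point? The remaining level is ωB97X-D/6-311+G(d,p). Its single point on the saddle point comes out as a barrier in electronic energy above the separated molecules at ωB97X-D/6-311+G(d,p)//B3LYP-D3(BJ)/def2-SVP in the gas phase that comes to 11.1 kcal/mol. Its figure for the whole step is a reaction energy in electronic energy between the separate, relaxed molecules of the two sides at ωB97X-D/6-311+G(d,p)//B3LYP-D3(BJ)/def2-SVP in the gas phase that comes to -45.8 kcal/mol. Set against B3LYP-D3(BJ)/def2-SVP, ωB97X-D/6-311+G(d,p)//B3LYP-D3(BJ)/def2-SVP raises the barrier, counted from the separated molecules, by 8.2 kcal/mol, both in electronic energy in the gas phase.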